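Let us begin at the reactant end of the path, where nothing has started to change and the board holds two separate molecules. We write the whole step down: `C[N+:7](=[CH2:8])[CH2-:3].C[C:6](C)=[CH2:5]>>C[N:7]1[CH2:8][CH2:5][C:6](C)(C)[CH2:3]1`.

On the left we have `C[N+:7](=[CH2:8])[CH2-:3]`. N7 carries a methyl group and the formal positive charge; it is double-bonded to C8 and single-bonded to C3, and C3 carries the formal negative charge. Next to it stands `C[C:6](C)=[CH2:5]`, where the methylene end C5 is double-bonded to C6 and C6 bears two methyl groups. The two ends of that double bond differ, then: C5 has two hydrogens, C6 has none. On the right stands `C[N:7]1[CH2:8][CH2:5][C:6](C)(C)[CH2:3]1`, a ring of five atoms running N7, C8, C5, C6, C3 and back to N7, with no formal charges left.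

Reading the two sides against each other, we see two bonds that must form, C8-C5 and C3-C6. C8-N7 drops to a single bond, and C5-C6 drops to a single bond as well. The step drawn here, read from left to right, is a 1,3-dipolar cycloaddition of an azomethine ylide to an alkene.

We now walk along the path, and two conventions go on the board. Energies are given in electronic energy at B3LYP-D3(BJ)/def2-SVP in the gas phase and a barrier is counted from the complex of the two partners, unless something else is named. Charges are IAO charges and bond orders are Wiberg bond orders in the IAO basis.

Our eyes go to the pairs C8 with C5 and C3 with C6. In the calculation, at 25% of the stretch of the path in which the bonds change, the electronic energy at B3LYP-D3(BJ)/def2-SVP in the gas phase is 3.6 kcal/mol above the complex of the two partners, with C8-C5 at 2.59 Å (bond order 0.17), C3-C6 at 2.60 Å (0.16).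

Where does the transition state lie? The transition state lies at 34% of the stretch of the path in which the bonds change. How high is the climb to it? The computed climb comes out as a 4.0 kcal/mol barrier above the complex of the two partners, in electronic energy at B3LYP-D3(BJ)/def2-SVP in the gas phase. Beside it stands a 6.1 kcal/mol barrier above the complex of the two partners, in electronic energy at ωB97M-V/def2-TZVP//B3LYP-D3(BJ)/def2-SVP in the gas phase.

How far have the two forming bonds come there? At the transition state the two forming bonds stand, on average, at 24% of their change in bond order; under 40% counts as early and over 60% as late, so it is early; the per cent of the stretch measures something else, the place on the way. Which of the two new bonds, C8-C5 or C3-C6, has come further at the transition state? C8-C5 and C3-C6 are about equally far along at the transition state. And along the path, do they change together or one after the other? Along the path C8-C5 and C3-C6 change together. C8-C5 reaches half of its change at 53% of the stretch of the path in which the bonds change, and C3-C6 reaches half of its change at 54% of that stretch. The path has a single stage.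

Back to the four carbons C8, C5, C3 and C6. In the computed path, at 99% of the stretch of the path in which the bonds change, the electronic energy at B3LYP-D3(BJ)/def2-SVP in the gas phase is 48.6 kcal/mol below the complex of the two partners, with C8-C5 at 1.69 Å (bond order 0.95), C3-C6 at 1.72 Å (0.90). From the point at 99% of that stretch the energy has 9.8 kcal/mol yet to fall to the minimum at the product end of the path. The calculation gives a reaction energy of -58.4 kcal/mol between the minima at the two ends of the path, in electronic energy at B3LYP-D3(BJ)/def2-SVP in the gas phase.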